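How far does the barrier of this step depend on the way it is calculated?

Start with what the drawing puts on and next to the reacting atoms: `C[B:1](C)[CH2:6]/[CH:8]=[CH:3]\c1cccc(C#N)c1>>C[B:1](C)[C@@H:3](c1cccc(C#N)c1)[CH:8]=[CH2:6]`. As drawn, from left to right, this step is a 1,3-borotropic shift of an allylboron compound.

Boron, B1, carries two methyl groups and an allyl chain, which makes three bonds to carbon and no fourth substituent. The chain starts at C6, a methylene end bonded to B1 and to C8. C8 bears one hydrogen and is joined by a double bond to C3. C3 also bears one hydrogen, and its remaining substituent is an aryl ring with a cyano group in the meta position. Across the C8-C3 double bond, C6 and the aryl ring are drawn cis. Neither side of the reaction carries a formal charge.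

Four bonds change between these atoms. B1-C3 forms and B1-C6 breaks. C6-C8 rises to a double bond and C8-C3 drops to a single bond. The three carbons C6, C8 and C3 stay linked in the same order, so the carbon skeleton is untouched, and boron changes its carbon partner from one end of the chain to the other. The two methyl groups stay on B1 and the aryl ring stays on C3.

What is new in the product is C3 as a stereocentre, drawn with one definite configuration and bearing B1, hydrogen, the aryl ring and C8, while C6 is now the terminal methylene of a vinyl group.

Electronic energies in the gas phase, barriers from the reactant at its lowest located minimum; both levels on geometries from B3LYP-D3(BJ)/def2-SVP. -2.9 kcal/mol: by so much this step's barrier moves from B3LYP-D3(BJ)/def2-SVP, 17.0 kcal/mol, to ωB97M-V/def2-TZVP, 14.1 kcal/mol. In its class, 49 steps computed alike, the same change comes to -1.6 kcal/mol in the median and to between -2.9 kcal/mol and -0.7 kcal/mol in eight of ten: this step lies at the lower edge of that span. For a next step of this class computed alike: add the class's median to the barrier at B3LYP-D3(BJ)/def2-SVP and allow for 1.3 kcal/mol: in eight of ten or more of these steps the sum lay that near the barrier at ωB97M-V/def2-TZVP. For this step the sum is 15.4 kcal/mol and the barrier at ωB97M-V/def2-TZVP 14.1 kcal/mol: 1.3 kcal/mol apart, within the allowance; with nothing added the two barriers lie 2.9 kcal/mol apart; this step is one of the 49 steps counted.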